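`CC(=O)O[C:4]1=[CH:7][CH2:2][S:5][CH:1]=[CH:8]1`

The question is how high the barrier to opening this sulfur ring stands, and how that figure changes with the way it is counted. The reactant holds a six-membered ring with one sulfur atom. The ester group sits on C4, which is bonded to C7 and C8. S5 joins C1 to C2, and C2 is the one saturated ring carbon, with C7 as its other neighbour. The reaction as drawn is `CC(=O)O[C:4]1=[CH:7][CH2:2][S:5][CH:1]=[CH:8]1>>CC(=O)O/[C:4]([CH:7]=[CH2:2])=[CH:8]/[CH:1]=[S:5]`.

As drawn, from left to right, this step is a six-electron ring opening of a 2H-thiopyran, in which the bond from sulfur to the saturated ring carbon breaks, to an open-chain thiocarbonyl compound with a cis middle double bond.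

S5-C2 breaks. S5-C1 rises to a double bond, C2-C7 rises to a double bond and C4-C8 rises to a double bond. C7-C4 drops to a single bond and C8-C1 drops to a single bond.

The forecaster reasoned that the breaking carbon-sulfur bond was weak and long. It argued that polarizable sulfur would ease the way to the saddle point. The forecaster thought that the new carbon-sulfur double bond would be a poor pi bond. It assumed that the ring gave up a strong single bond. It judged that the chain gained only one further double bond, the carbon-sulfur one. It concluded that the open form should lie above the closed ring.

What follows is electronic energy at ωB97M-V/def2-TZVP on geometries from B3LYP-D3(BJ)/def2-SVP in the gas phase, with each barrier counted from the reactant at its lowest located minimum, wherever nothing else is named. The calculation gives a barrier of 29.6 kcal/mol above the reactant at its lowest located minimum, in electronic energy at ωB97M-V/def2-TZVP//B3LYP-D3(BJ)/def2-SVP in the gas phase. As to the climb, the blind forecast of 32.0 kcal/mol for the barrier in electronic energy above the reactant at its lowest located minimum at ωB97M-V/def2-TZVP//B3LYP-D3(BJ)/def2-SVP in the gas phase proved 2.4 kcal/mol too high.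

Now the kind of energy changes. Zero-point energy is the vibrational energy that a molecule keeps even at absolute zero. With that term included, the saddle point stands at a barrier of 28.2 kcal/mol above the reactant at its lowest located minimum, in electronic energy with zero-point energy at ωB97M-V/def2-TZVP//B3LYP-D3(BJ)/def2-SVP in the gas phase. Enthalpy comes next, with a barrier of 28.2 kcal/mol above the reactant at its lowest located minimum, in enthalpy at ωB97M-V/def2-TZVP//B3LYP-D3(BJ)/def2-SVP in the gas phase. Free energy brings a barrier of 28.0 kcal/mol above the reactant at its lowest located minimum, in free energy (harmonic, 1 atm) at ωB97M-V/def2-TZVP//B3LYP-D3(BJ)/def2-SVP in the gas phase. The treatment of the low modes leads to a barrier of 28.0 kcal/mol above the reactant at its lowest located minimum, in free energy (low modes after Grimme, 1 atm) at ωB97M-V/def2-TZVP//B3LYP-D3(BJ)/def2-SVP in the gas phase. The change of standard state brings a barrier of 28.0 kcal/mol above the reactant at its lowest located minimum, in free energy (harmonic, 1 M) at ωB97M-V/def2-TZVP//B3LYP-D3(BJ)/def2-SVP in the gas phase. Both changes at once leave a barrier of 28.0 kcal/mol above the reactant at its lowest located minimum, in free energy (low modes after Grimme, 1 M) at ωB97M-V/def2-TZVP//B3LYP-D3(BJ)/def2-SVP in the gas phase.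

The geometries now stay fixed while the method changes. Side by side, the barrier in electronic energy above the reactant at its lowest located minimum in the gas phase, always with the saddle point and the minima on both sides as optimised at B3LYP-D3(BJ)/def2-SVP, comes to 22.1 kcal/mol at B3LYP-D3(BJ)/def2-SVP, 21.5 kcal/mol at B3LYP/6-31G(d), 22.3 kcal/mol at B3LYP-D3(BJ)/def2-TZVP, 28.6 kcal/mol at M06-2X/def2-TZVP and 29.6 kcal/mol at ωB97M-V/def2-TZVP. Taken one by one, set against B3LYP-D3(BJ)/def2-SVP, B3LYP/6-31G(d)//B3LYP-D3(BJ)/def2-SVP moves the barrier, counted from the reactant at its lowest located minimum, by 0.6 kcal/mol: the two values count as about the same; both barriers are in electronic energy in the gas phase. In the second comparison, set against B3LYP-D3(BJ)/def2-SVP, B3LYP-D3(BJ)/def2-TZVP//B3LYP-D3(BJ)/def2-SVP moves the barrier, counted from the reactant at its lowest located minimum, by 0.2 kcal/mol: the two values count as about the same; both barriers are in electronic energy in the gas phase. In the third, set against B3LYP-D3(BJ)/def2-SVP, M06-2X/def2-TZVP//B3LYP-D3(BJ)/def2-SVP raises the barrier, counted from the reactant at its lowest located minimum, by 6.5 kcal/mol; both barriers are in electronic energy in the gas phase.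

Last comes the medium, in four continuum settings. In the first, the barrier, counted from the reactant at its lowest located minimum, moves by 0.9 kcal/mol on the way from the gas phase into a conductor-like polarizable continuum model of acetonitrile, at B3LYP-D3(BJ)/def2-SVP, in electronic energy: the two values count as about the same. In the second, the barrier, counted from the reactant at its lowest located minimum, moves by 0.9 kcal/mol on the way from the gas phase into the SMD (solvation model based on density) continuum model of acetonitrile, at B3LYP-D3(BJ)/def2-SVP, in electronic energy: the two values count as about the same. In the third, the barrier, counted from the reactant at its lowest located minimum, moves by 0.5 kcal/mol on the way from the gas phase into a conductor-like polarizable continuum model of toluene, at B3LYP-D3(BJ)/def2-SVP, in electronic energy: the two values count as about the same. In the fourth, the barrier, counted from the reactant at its lowest located minimum, moves by 0.4 kcal/mol on the way from the gas phase into the SMD (solvation model based on density) continuum model of toluene, at B3LYP-D3(BJ)/def2-SVP, in electronic energy: the two values count as about the same.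

What remains is where the step leads. The path ends with a reaction energy of 25.1 kcal/mol between the minima at the two ends of the path, in electronic energy at ωB97M-V/def2-TZVP//B3LYP-D3(BJ)/def2-SVP in the gas phase. The geometry's own method has a reaction energy of 19.5 kcal/mol between the minima at the two ends of the path, in electronic energy at B3LYP-D3(BJ)/def2-SVP in the gas phase. The two species show a reaction energy of 17.9 kcal/mol between the reactant and the product, each at its lowest located minimum, in electronic energy at ωB97M-V/def2-TZVP//B3LYP-D3(BJ)/def2-SVP in the gas phase. The blind forecast of 13.0 kcal/mol for the reaction energy in electronic energy between the reactant and the product, each at its lowest located minimum at ωB97M-V/def2-TZVP//B3LYP-D3(BJ)/def2-SVP in the gas phase proved 4.9 kcal/mol too low.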